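I list the bonds to make and break in `C/[C:6](N)=[C:1](/N)[CH:9]=[C:7](N)N>>C[C:6]1(N)[C:7](N)(N)[CH:9]=[C:1]1N`. C7-C6 forms, and it is the one new bond. C1-C6 drops to a single bond. C1-C9 rises to a double bond. C7-C9 drops to a single bond. No bond is lost outright.

I read the drawing next. The chain of carbons runs C6, C1, C9, C7. C6 carries a methyl group and an amino group. C1 carries one amino group. C9 carries a hydrogen. C7 carries two amino groups. C6 and C7 are the ends of the chain, so joining them closes a ring of four carbons. The double bond of the product lies between C1 and C9.

At the saddle point the reacting atoms form a ring of four atoms. That saddle point and the minima on both sides were optimised at B3LYP-D3(BJ)/def2-SVP. Every other level I use is a single point on those geometries.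

I have three questions now. How high is the barrier at the level of the geometry? How large is the reaction energy there? How far do these numbers differ at the other levels? I leave them open and take the levels one at a time.

I fix my terms now: unless something else is named, an energy here is an electronic energy at B3LYP-D3(BJ)/def2-SVP in the gas phase, and a barrier is counted from the minimum at the reactant end of the path. I start with the structures as optimised. The calculation finds a barrier in electronic energy above the minimum at the reactant end of the path at B3LYP-D3(BJ)/def2-SVP in the gas phase that comes to 40.2 kcal/mol. The whole step carries a 15.3 kcal/mol reaction energy in electronic energy between the minima at the two ends of the path at B3LYP-D3(BJ)/def2-SVP in the gas phase.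

Next comes a second level. It keeps the basis set of the geometry's level. On the same structures I find a barrier in electronic energy above the minimum at the reactant end of the path at B3LYP/def2-SVP//B3LYP-D3(BJ)/def2-SVP in the gas phase that comes to 41.2 kcal/mol. The whole step now carries a 16.0 kcal/mol reaction energy in electronic energy between the minima at the two ends of the path at B3LYP/def2-SVP//B3LYP-D3(BJ)/def2-SVP in the gas phase.

Then I take a third level. Here the functional and the basis set both differ from those of the geometry's level. The structures stay as they were. For this saddle point the calculation has a barrier in electronic energy above the minimum at the reactant end of the path at ωB97M-V/def2-TZVP//B3LYP-D3(BJ)/def2-SVP in the gas phase that comes to 41.3 kcal/mol. For the whole step I note a 10.4 kcal/mol reaction energy in electronic energy between the minima at the two ends of the path at ωB97M-V/def2-TZVP//B3LYP-D3(BJ)/def2-SVP in the gas phase.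

One shift remains to state. Going from B3LYP-D3(BJ)/def2-SVP to ωB97M-V/def2-TZVP//B3LYP-D3(BJ)/def2-SVP, in electronic energy in the gas phase, raises the barrier, counted from the minimum at the reactant end of the path, by 1.1 kcal/mol.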